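`CC(C)O/[CH:2]=[CH:6]\[CH2:9][O:5][C:7]#[N:1]>>CC(C)O[C@@H:2]([CH:6]=[CH2:9])[N:1]=[C:7]=[O:5]`

`O=[N+]([O-])c1cccc(/[CH:2]=[CH:6]\[CH2:9][O:5][C:7]#[N:1])c1>>O=[N+]([O-])c1cccc([C@@H:2]([N:1]=[C:7]=[O:5])[CH:6]=[CH2:9])c1`

As drawn, from left to right, either reaction is a [3,3]-sigmatropic rearrangement of an allylic cyanate or thiocyanate to an isocyanate or isothiocyanate.

One group separates the two structures, the group on C2: an isopropoxy group in the isopropoxy member, a 3-nitrophenyl group in the 3-nitrophenyl member. In the isopropoxy member, C2 carries an oxygen atom that bears an isopropyl group. In the 3-nitrophenyl member, C2 is bonded directly to a carbon of a benzene ring, and the nitro group stands on that ring, outside the reacting atoms. The rest of each reactant is the same allylic cyanate chain: C2 is double-bonded to C6, C6 is bonded to the methylene carbon C9, C9 to O5, O5 to C7, and C7 is triple-bonded to N1. For both members the drawing shows one bond forming and one breaking: N1-C2 forms and O5-C9 breaks. The six atoms N1, C2, C6, C9, O5 and C7 make up the ring of the transition state. Four bonds of that ring are redrawn: C6-C2 is double in the reactant and single in the product, C9-C6 single and then double, N1-C7 triple and then double, C7-O5 single and then double. The changed group therefore sits directly on an atom that gains a bond. Each product is an isocyanate in which C2 carries that group, a hydrogen, N1 and a vinyl group made up of C6 and C9.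

Electronic energy and the level B3LYP-D3(BJ)/def2-SVP apply to every barrier here; no structure is optimised anew in the solvent model: the geometries are the gas-phase ones; which barrier is the lower is said only for gaps over 1.0 kcal/mol; for either member a barrier is the height above the reactant at its lowest located minimum.

For the isopropoxy member the barrier in the gas phase is 9.3 kcal/mol, for the 3-nitrophenyl member it is 14.7 kcal/mol: the two lie 5.4 kcal/mol apart, and the isopropoxy member has the lower barrier.

The barriers in a conductor-like polarizable continuum model of toluene are 7.5 kcal/mol for the isopropoxy member and 14.1 kcal/mol for the 3-nitrophenyl member; between the two lies a gap of 6.6 kcal/mol, the isopropoxy member being the lower.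

With the change of medium the isopropoxy member's barrier moves by -1.8 kcal/mol and the 3-nitrophenyl member's by -0.6 kcal/mol; the 3-nitrophenyl member's barrier less the isopropoxy member's makes a gap of +5.4 kcal/mol before the change and of +6.6 kcal/mol after, a move of 1.2 kcal/mol.

For the 206 pairs counted in this class, which 148 reactions make up, barriers move by 0.6 kcal/mol in the median, gaps by 0.4 kcal/mol, each taken without its sign; in eight of ten pairs the gap moves by 1.1 kcal/mol at most; where the gap is called in the gas phase, in 141 pairs, the order holds in the conductor-like model of toluene in 137, turns in none and is too close to call in 4; this pair is among those counted.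

If a further pair of this class is in question, carry the gap over from the gas phase to the conductor-like model of toluene unchanged and allow 1.1 kcal/mol, which covers eight cases of ten; against a gap's 0.4 kcal/mol, a barrier's own median move is 0.6 kcal/mol: more, but not twice as much; these numbers are on the change of medium alone, not on how true the continuum model is.

The gap of this pair moves by 1.2 kcal/mol, which lies beyond the 1.1 kcal/mol that covers eight cases of ten; the pair's order holds: the isopropoxy member has the lower barrier in the gas phase and in the conductor-like model of toluene.

How often such an estimate holds was counted on some computed cases of the class; for further cases it may hold less often.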